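A: Begin with what the forecaster could see: the structures, the bonds that change, the level and the medium. It saw no number of the calculation.

B: Show me the structures.

A: The step as drawn is `c1cc(-c2ccccc2)ccc1COc1c(cc(-c2csc(n2)[C@](CO)(N[C:5](=[O:2])[O:6][C:1](C)(C)[CH3:4])C)cc1)C(F)(F)F>>C[C:1](=[CH2:4])C.c1(scc(n1)-c1ccc(c(C(F)(F)F)c1)OCc1ccc(-c2ccccc2)cc1)[C@](C)(CO)N[C:5]([OH:2])=[O:6]`. As drawn, the step is a loss of isobutene from a tert-butyl carbamate.

B: Read it off for me.

A: The tert-butyl group stands on O6, and C5 carries O6, O2 and a nitrogen. H4 sits on C4, one of the three methyl carbons on C1. Across the arrow, O2-H4 forms, while C1-O6 and C4-H4 break. C5-O2 drops to a single bond, O6-C5 turns into a double bond and C1-C4 turns into a double bond.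

B: What did the forecaster make of C1?

A: The forecaster reasoned that a tertiary carbon could carry positive charge well. It expected the heterolysis of C1-O6 to be advanced at the saddle point. The forecaster pictured that transition state as a tight ion pair.

B: And the hydrogen?

A: The forecaster thought C4-H4 would stretch less. It reasoned that a proton would go from a cation-like methyl group to a basic oxygen.

B: Any help from the rest of the molecule?

A: The forecaster judged that the nitrogen lone pair should make O2 more basic and help it capture the proton. It judged the thiazole ring, the aryl groups and the trifluoromethyl group too remote to have much direct effect.

B: And the height of the barrier?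

A: The forecaster argued that nothing in the gas phase would stabilise the charge separation, and that the barrier should be set by that cost.

B: Now the calculation.

A: Energies are gas-phase electronic energy, measured from the minimum at the start of the path. Both geometries and energies stem from OrbMol v2 (a neural network potential). The potential approximates ωB97M-V/def2-TZVPD. A small network taught on similar steps at the potential's target DFT level corrected the electronic energies.

B: How high is it?

A: This step has a barrier of 42.1 kcal/mol, and the blind forecast of 40.0 kcal/mol for the barrier ended up 2.1 kcal/mol too low. One starting conformer underlies the barrier.

B: And the balance between the two sides?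

A: This step carries a 12.8 kcal/mol reaction energy between the two end minima, with the products together as one complex.

B: Now the bond to the tert-butyl group.

A: The optimised structures have a C1-O6 distance of 1.47 Å at the reactant end of the path and C1-O6 measuring 2.20 Å at the transition state. The forecast of 2.35 Å for C1-O6 was 0.15 Å too long.

B: How far have the bonds changed at the transition state?

A: GFN2-xTB gave the Wiberg bond orders. The saddle point shows a C1-O6 bond order of 0.20 at the saddle and an O2-H4 bond order of 0.29. The carbamate carbon C5 has a C5-O2 bond order of 1.35 and an O6-C5 bond order of 1.46. The isobutene part has a C1-C4 bond order of 1.37, and the same picture holds a C4-H4 bond order of 0.54.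

B: What about the new bond to H4?

A: The two pictures have O2-H4 of length 1.39 Å at the transition state and O2-H4 measuring 0.98 Å at the path's product end.

B: And C4-H4 in length?

A: The structures have C4-H4 measuring 1.09 Å at the reactant end and C4-H4 measuring 1.26 Å in the transition structure. The guess of 1.27 Å for C4-H4 proved 0.01 Å too long. The electronic energies contain no zero-point energy, while a hydrogen moves in this step.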